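Question: for the addition `[H]/[N:5]=[C:3]1\CC1C.N[CH:1]=O>>CC1C[CH:3]1[NH:5][C:1](N)=O`, describe the transition state bond by bond and give the energies of the step.

How far has each of the changing bonds come at the saddle point, and what does the step cost?

The answer begins with the drawn structures. The reactants are the imine `[H]/[N:5]=[C:3]1\CC1C` and formamide, `N[CH:1]=O`. In the imine, C3 is a member of a three-membered carbon ring that also carries a methyl group on a neighbouring ring carbon, and C3 holds a double bond to N5, which bears one hydrogen. In formamide, C1 carries an amino group, a doubly bonded oxygen and the hydrogen H1. The product `CC1C[CH:3]1[NH:5][C:1](N)=O` is a single molecule in which the carbonyl carbon is bonded to two nitrogens.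

Comparing the two sides gives the list of changes. Two bonds form: C3-H1 forms and N5-C1 forms. One bond breaks: C1-H1 breaks. The bond C3-N5 drops to a single bond. The formyl carbon-hydrogen bond thus adds across the imine double bond, with the hydrogen going to carbon and the carbonyl carbon going to nitrogen. The reacting atoms C1, H1, C3 and N5 form a ring of four atoms at the transition state.

The RGD1 data set gives the saddle point and the energies: electronic energies at B3LYP-D3/TZVP in the gas phase, each side as the set optimised it, each molecule on its own. Ours, on the set's geometries, are the bond orders (Wiberg, IAO basis) and the IAO charges, at B3LYP-D3(BJ)/def2-SVP. The set assigned the saddle point to this reaction with a trained classifier, and it reports no path followed from it at a DFT level.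

What are the distances in that ring? The optimised saddle point shows C3-H1 at 1.40 Å and N5-C1 at 1.94 Å and C1-H1 at 1.33 Å at the transition state. H1 therefore sits between its two carbons. What do the bond orders say about it? The analysis assigns a bond order of 0.45 for C1-H1 and a bond order of 0.36 for C3-H1. For the imine bond the same analysis yields a bond order of 1.25 for C3-N5.

How do the two new bonds compare? On their shares: C3-H1 has made 39% of its change in bond order, and N5-C1 has made 40% of its change in bond order. Accordingly, at the transition state, N5-C1 and C3-H1 are about equally far along. For the breaking bond, C1-H1 has made 50% of its change in bond order at the transition state. Over the whole set, on average the three forming and breaking bonds stand at 43% of their change in bond order. Where does this place the saddle point between the two sides? In the calculation the transition state is central, and the changes come with a synchronicity of 0.92 at the transition state.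

Now the energies. How high is the climb? The calculation gives a 65.6 kcal/mol barrier above the separate reactants. How do the two sides compare? The comparison yields a reaction energy that comes to -37.6 kcal/mol. What does the way back cost? Splitting the product again into imine and formamide meets a reverse barrier of 103.2 kcal/mol above the product.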